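`CC(=O)[C:3]([CH:2]=[CH2:9])=[CH2:7].CC/[CH:8]=[N:4]/C`

Note to self, start with the ring: at the saddle point the reacting atoms form a ring of six atoms, C7, C3, C2, C9, N4 and C8, in the reaction `CC(=O)[C:3]([CH:2]=[CH2:9])=[CH2:7].CC/[CH:8]=[N:4]/C>>CC[C@@H:8]1[CH2:7][C:3](C(C)=O)=[CH:2][CH2:9][N:4]1C`.

As drawn, from left to right, this step is a hetero-Diels-Alder reaction of a diene with a heterodienophile.

Reading the drawing: C7 and C9 are the two methylene ends of the four-carbon unit, with the acetyl group on C3. C8 carries the ethyl group and N4 carries the methyl group. Two new bonds form, C7-C8 and C9-N4. C8-N4 drops to a single bond. C7-C3 and C2-C9 drop to single bonds, and C3-C2 rises to a double bond. The saddle point is endo, with ethyl as the reference group.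

The saddle point and the minima on both sides were optimised at B3LYP-D3(BJ)/def2-SVP. Every other level here is a single point on those geometries. So, three open questions. How high is the barrier at each level? What is the reaction energy at each? And how far does each barrier stand from the one at the geometry's own level?

For these notes, the level is B3LYP-D3(BJ)/def2-SVP in the gas phase, the energies are given in electronic energy and a barrier is counted from the separated molecules, unless something else is named.

The starting number is a barrier of 16.8 kcal/mol above the separated molecules, in electronic energy at B3LYP-D3(BJ)/def2-SVP in the gas phase. The first single point brings a barrier of 20.1 kcal/mol above the separated molecules, in electronic energy at B3LYP-D3(BJ)/def2-TZVP//B3LYP-D3(BJ)/def2-SVP in the gas phase. A new functional comes next, and its first basis set yields a barrier of 18.8 kcal/mol above the separated molecules, in electronic energy at M06-2X/6-31G(d)//B3LYP-D3(BJ)/def2-SVP in the gas phase. Its second basis set yields a barrier of 20.1 kcal/mol above the separated molecules, in electronic energy at M06-2X/6-311+G(d,p)//B3LYP-D3(BJ)/def2-SVP in the gas phase. Two levels remain, and the first of them has a barrier of 20.4 kcal/mol above the separated molecules, in electronic energy at ωB97X-D/def2-SVP//B3LYP-D3(BJ)/def2-SVP in the gas phase. The last one has a barrier of 22.6 kcal/mol above the separated molecules, in electronic energy at ωB97M-V/def2-TZVP//B3LYP-D3(BJ)/def2-SVP in the gas phase.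

Now the two ends of the step, product against reactants, in the same order of levels. First stand a -37.5 kcal/mol reaction energy between the separate, relaxed molecules of the two sides, in electronic energy at B3LYP-D3(BJ)/def2-SVP in the gas phase and a -30.2 kcal/mol reaction energy between the separate, relaxed molecules of the two sides, in electronic energy at B3LYP-D3(BJ)/def2-TZVP//B3LYP-D3(BJ)/def2-SVP in the gas phase. Then come a -41.4 kcal/mol reaction energy between the separate, relaxed molecules of the two sides, in electronic energy at M06-2X/6-31G(d)//B3LYP-D3(BJ)/def2-SVP in the gas phase and a -38.1 kcal/mol reaction energy between the separate, relaxed molecules of the two sides, in electronic energy at M06-2X/6-311+G(d,p)//B3LYP-D3(BJ)/def2-SVP in the gas phase. The series closes with a -45.0 kcal/mol reaction energy between the separate, relaxed molecules of the two sides, in electronic energy at ωB97X-D/def2-SVP//B3LYP-D3(BJ)/def2-SVP in the gas phase and a -37.5 kcal/mol reaction energy between the separate, relaxed molecules of the two sides, in electronic energy at ωB97M-V/def2-TZVP//B3LYP-D3(BJ)/def2-SVP in the gas phase.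

Back to the barriers for the last question, each one set against the geometry's own level, same order again. For the first single point, with B3LYP-D3(BJ)/def2-SVP as the reference, B3LYP-D3(BJ)/def2-TZVP//B3LYP-D3(BJ)/def2-SVP gives a barrier, counted from the separated molecules, that is 3.3 kcal/mol higher, in electronic energy in the gas phase. On to the next pair of entries: with B3LYP-D3(BJ)/def2-SVP as the reference, M06-2X/6-31G(d)//B3LYP-D3(BJ)/def2-SVP gives a barrier, counted from the separated molecules, that is 2.0 kcal/mol higher, in electronic energy in the gas phase. Its partner comes out like this: with B3LYP-D3(BJ)/def2-SVP as the reference, M06-2X/6-311+G(d,p)//B3LYP-D3(BJ)/def2-SVP gives a barrier, counted from the separated molecules, that is 3.3 kcal/mol higher, in electronic energy in the gas phase. For the third functional in the series, with B3LYP-D3(BJ)/def2-SVP as the reference, ωB97X-D/def2-SVP//B3LYP-D3(BJ)/def2-SVP gives a barrier, counted from the separated molecules, that is 3.6 kcal/mol higher, in electronic energy in the gas phase. For the final entry, with B3LYP-D3(BJ)/def2-SVP as the reference, ωB97M-V/def2-TZVP//B3LYP-D3(BJ)/def2-SVP gives a barrier, counted from the separated molecules, that is 5.8 kcal/mol higher, in electronic energy in the gas phase.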